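`CC(=O)[C@@H:5]1[C:3](=O)[O:8][C:7]1=C(C)C`

An acetyl group and one hydrogen sit on C5, and C7 carries an exocyclic double bond to a carbon with two methyl groups, in the step as drawn: `CC(=O)[C@@H:5]1[C:3](=O)[O:8][C:7]1=C(C)C>>CC(=O)[CH:5]=[C:7]=C(C)C.O=[C:3]=[O:8]`.

As drawn, from left to right, this step is a loss of carbon dioxide from a 4-alkylidene beta-lactone to an allene.

What stands on the left side? One molecule, `CC(=O)[C@@H:5]1[C:3](=O)[O:8][C:7]1=C(C)C`, whose ring has four members: three carbons and one oxygen. In it, C3 is a carbonyl carbon, joined to C5 and to the ring oxygen O8. The drawing marks C5 as a stereocentre.

What stands on the right side? Two molecules. The first, `CC(=O)[CH:5]=[C:7]=C(C)C`, is a ketone and an allene: a double bond joins C5 to C7, and a second double bond joins C7 to the carbon with two methyl groups. The second, `O=[C:3]=[O:8]`, is carbon dioxide, and it holds C3 and O8.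

Which bonds are gone? Two bonds break, both in the ring: C5-C3 breaks, and O8-C7 breaks. The ring is split into two fragments.

Which bonds are new? No pair of atoms that stands apart on the left is joined on the right. C5-C7 rises to a double bond, and C3-O8 rises to a double bond. Each of C3 and C7 has two neighbours on the right side, each joined by a double bond, and the right side has no stereocentre at C5.

In this class one molecule becomes two; the level is B3LYP-D3(BJ)/def2-SVP in the gas phase, for geometries and harmonic frequencies too; both reaction energies are taken between the separate, relaxed molecules of the two sides, the reactant side's energy being taken off the product side's. In electronic energy the reaction energy is -2.5 kcal/mol, with zero-point energy -5.1 kcal/mol: this step's correction comes to -2.6 kcal/mol. The correction is a change in zero-point energy, the energy that every vibration keeps even at absolute zero: one molecule ends as two, so some vibrations have turned into free motion, and the product side holds less zero-point energy. Across all classes, over 8,144 computed steps in which one molecule becomes two (none larger than 24 non-hydrogen atoms), -3.8 kcal/mol is the median correction, and from -5.0 kcal/mol to -2.4 kcal/mol lie four in five; for a step whose class is not counted, that gives: electronic reaction energy less 3.8 kcal/mol, margin 1.4 kcal/mol. Within the class, over 60 counted steps, the correction has its median at -3.1 kcal/mol; -3.3 kcal/mol to -2.9 kcal/mol holds four of five; this step's own correction lies over that range. With the class known, take 3.1 kcal/mol off a further step's electronic reaction energy to get the one with zero-point energy, with a margin of 0.2 kcal/mol (how far that range reaches from its median); the two margins come from how far the corrections scatter; the error of the level itself is in neither. Worked on this step, the rule by the count of molecules gives -6.3 kcal/mol; computed: -5.1 kcal/mol; 1.2 kcal/mol apart, inside the count's margin of 1.4 kcal/mol. By the class's rule the estimate is -2.5 kcal/mol less 3.1 kcal/mol, or -5.6 kcal/mol: a gap of 0.5 kcal/mol to the computed -5.1 kcal/mol, outside that rule's margin of 0.2 kcal/mol; here the class's rule comes nearer.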